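How high is the barrier of the step below, and where does it finish?

The reaction as drawn is `COc1cc([C@@H](c2ccncc2)N2CC[C@@H](NC(=O)OC(C)(C)C)C2)c(OC[CH:6]=[CH2:4])[c:2]c1OC>>COc1cc([C@@H](c2ccncc2)N2CC[C@@H](NC(=O)OC(C)(C)C)C2)c2[c:2](c1OC)[CH2:4][CH:6]CO2`. This is a six-membered ring closure by an aryl radical on an allyl group.

The answer begins with the structures. In the reactant, C2 is a ring carbon with the radical on it and no hydrogen. One ring neighbour of C2 carries a methoxy group, and the other carries the oxygen of the allyl group. That group runs from the oxygen through a methylene carbon to C6, which bears one hydrogen and is double-bonded to the terminal methylene carbon C4. Elsewhere on the ring stand a further methoxy group and a stereogenic carbon bearing a pyridine ring and a five-membered nitrogen ring. One bond forms, C4-C2, and none breaks as drawn. C4-C6 falls to a single bond, and in the product the radical sits on C6.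

How long are these two bonds at the saddle point? The alkene of the reactant has C4-C6 at 1.32 Å at the path's start. The calculation places beside it C4-C2 measuring 2.35 Å in the transition state and C4-C6 measuring 1.34 Å in the transition state. For the new ring it gives C4-C2 of length 1.51 Å at the path's end and C4-C6 measuring 1.48 Å at the product end.

What, then, does the step cost? For the energies, the scale is gas-phase electronic energy, from the reactant-side minimum. OrbMol v2 (a neural network potential) produced both energies and geometries. This step has a 5.0 kcal/mol barrier. And where does it finish? The step comes with a -41.1 kcal/mol reaction energy between the path's two minima. The path began from a single starting conformer. The potential was fitted to ωB97M-V/def2-TZVPD.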